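The two reactants carry their substituents directly on the reacting atoms. In `CC(C)(C)[C:3]#[N+:2][N-:5]C` the carbon terminus C3 bears a tert-butyl group and the nitrogen terminus N5 bears a methyl group, with N2 between them. In `Cl[C:8]#[CH:7]` the alkyne carbon C8 bears chlorine and C7 bears hydrogen. The alkyne can add across the C3 and N5 termini in two orientations, and each orientation closes a ring of five atoms. On the substituted carbon at nitrogen path, C3-C7 forms and N5-C8 forms, which leads to `C[n:5]1[n:2][c:3](C(C)(C)C)[cH:7][c:8]1Cl`, where chlorine stands next to the methylated nitrogen. On the substituted carbon at carbon path, C3-C8 forms and N5-C7 forms, which leads to `Cn1cc(Cl)c(C(C)(C)C)n1`, where chlorine stands next to the carbon that bears the tert-butyl group.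

From the structures alone, the forecaster reasoned that the filled frontier orbital of the three-atom partner should have its main weight on C3. It thought that the accepting orbital of the chloroalkyne should be weighted toward C7, since chlorine was expected to feed lone-pair density into the triple bond at C8, but this was probably mistaken, as such donation tends to weight the accepting orbital toward C8. On the forecaster's premises, pairing the two heavy ends would join C3 to C7 and N5 to C8. The forecaster argued that size should point the same way, since the tert-butyl group would then face hydrogen and the chlorine would face the methyl group. The forecaster expected that the substituted carbon at nitrogen path would have the lower barrier, by a clear margin.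

For the energies, the level is ωB97M-V/def2-TZVP//B3LYP-D3(BJ)/def2-SVP in the gas phase and the energies are given in electronic energy, unless something else is named; a barrier is counted from the separated molecules. On the question of which barrier lies below the other, the blind forecast that the substituted carbon at nitrogen path would have the lower barrier does not hold: the barrier in electronic energy above the separated molecules at ωB97M-V/def2-TZVP//B3LYP-D3(BJ)/def2-SVP in the gas phase on the substituted carbon at nitrogen path, 6.4 kcal/mol, and that on the substituted carbon at carbon path, 6.6 kcal/mol, are about the same.

The geometries of the two saddle points can be followed one path at a time. The optimised structure has C3-C7 at 2.44 Å and N5-C8 at 2.42 Å at the transition state of the substituted carbon at nitrogen path. For the extent of bonding, the bond orders are of Wiberg's kind, in the IAO basis, at B3LYP-D3(BJ)/def2-SVP. By that count, C3-C7 has covered 14% of the way to its product bond order at the transition state of the substituted carbon at nitrogen path, and N5-C8 has covered 13% of the way to its product bond order. As for the sequence of the two new bonds, at the transition state of the substituted carbon at nitrogen path, C3-C7 and N5-C8 are about equally far along.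

Turning the alkyne round gives the other saddle point, which shows C3-C8 at 2.42 Å and N5-C7 at 2.41 Å at the transition state of the substituted carbon at carbon path. Here C3-C8 has covered 15% of the way to its product bond order, and N5-C7 has covered 14% of the way to its product bond order. In the calculation, C3-C8 and N5-C7 are about equally far along at the transition state of the substituted carbon at carbon path. On the position along the reaction coordinate, the transition state is early in both paths.

What remains is the energetic comparison from the common zero of the separated reactants. For the gap between the orientations, the barrier in electronic energy above the separated molecules at ωB97M-V/def2-TZVP//B3LYP-D3(BJ)/def2-SVP in the gas phase of the substituted carbon at carbon path and that of the substituted carbon at nitrogen path lie 0.2 kcal/mol apart, which counts as about the same. On the product side, the reaction energy in electronic energy between the separate, relaxed molecules of the two sides at ωB97M-V/def2-TZVP//B3LYP-D3(BJ)/def2-SVP in the gas phase on the substituted carbon at nitrogen path, -119.0 kcal/mol, and that on the substituted carbon at carbon path, -118.3 kcal/mol, are about the same. At the level of the geometries themselves, the barrier in electronic energy above the separated molecules at B3LYP-D3(BJ)/def2-SVP in the gas phase on the substituted carbon at nitrogen path, 3.1 kcal/mol, and that on the substituted carbon at carbon path, 2.6 kcal/mol, are about the same. As to selectivity between the two ring products, the substituted carbon at nitrogen path and the substituted carbon at carbon path lie too close to name a winner.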